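Notes to self on what "the barrier" means for this cycloaddition. Start from the drawing: `CC(=O)[CH:4]=[N+:1]=[N-:6].CC(=O)[C:9](C)=[CH2:7]>>CC(=O)[C@H:4]1[N:1]=[N:6][C@:9](C)(C(C)=O)[CH2:7]1`. In `CC(=O)[CH:4]=[N+:1]=[N-:6]` the carbon C4 carries an acetyl group and a hydrogen, N1 sits in the middle, and N6 is the terminal nitrogen. In `CC(=O)[C:9](C)=[CH2:7]` C7 is a plain methylene end, while C9 carries a methyl group and an acetyl group. C4-C7 forms and N6-C9 forms, so a five-membered ring closes, and C9 ends up with four non-hydrogen neighbours.

The forecaster reasoned that the acetyl group on the diazo carbon stabilises that partner and should push the barrier above that of a plain diazoalkane. It also expected an added cost from making the new bond at a carbon that already carries two groups. For the reaction energy the forecaster argued that two pi bonds are traded for two sigma bonds, and it thought that the lost conjugation and the new ring would temper the release.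

Convention before any number: what follows is electronic energy at ωB97M-V/def2-TZVP on geometries from B3LYP-D3(BJ)/def2-SVP in the gas phase wherever nothing else is named, with each barrier counted from the separated molecules. For this saddle point I get a barrier in electronic energy above the separated molecules at ωB97M-V/def2-TZVP//B3LYP-D3(BJ)/def2-SVP in the gas phase that comes to 16.1 kcal/mol. On the height, the blind forecast of 16.0 kcal/mol for the barrier in electronic energy above the separated molecules at ωB97M-V/def2-TZVP//B3LYP-D3(BJ)/def2-SVP in the gas phase was 0.1 kcal/mol too low, which counts as a hit. The other side of the step shows a reaction energy in electronic energy between the separate, relaxed molecules of the two sides at ωB97M-V/def2-TZVP//B3LYP-D3(BJ)/def2-SVP in the gas phase that comes to -30.3 kcal/mol. The blind forecast of -31.0 kcal/mol for the reaction energy in electronic energy between the separate, relaxed molecules of the two sides at ωB97M-V/def2-TZVP//B3LYP-D3(BJ)/def2-SVP in the gas phase was 0.7 kcal/mol too low, which counts as a hit.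

Now the kinds of energy, one after another. Zero-point energy comes in as a barrier in electronic energy with zero-point energy above the separated molecules at ωB97M-V/def2-TZVP//B3LYP-D3(BJ)/def2-SVP in the gas phase that comes to 17.4 kcal/mol. Next stands a barrier in enthalpy above the separated molecules at ωB97M-V/def2-TZVP//B3LYP-D3(BJ)/def2-SVP in the gas phase that comes to 16.8 kcal/mol. The free energy of activation is the free energy of the saddle point minus that of the starting molecules, thermal and entropic terms included, at a stated temperature and standard state. With harmonic frequencies this is a barrier in free energy (harmonic, 1 atm) above the separated molecules at ωB97M-V/def2-TZVP//B3LYP-D3(BJ)/def2-SVP in the gas phase that comes to 30.3 kcal/mol. As a shift, going from electronic energy to free energy (harmonic, 1 atm) at B3LYP-D3(BJ)/def2-SVP in the gas phase raises the barrier, counted from the separated molecules, by 14.2 kcal/mol. Treating the low modes differently leaves a barrier in free energy (low modes after Grimme, 1 atm) above the separated molecules at ωB97M-V/def2-TZVP//B3LYP-D3(BJ)/def2-SVP in the gas phase that comes to 30.9 kcal/mol. Changing the standard state as well leads to a barrier in free energy (low modes after Grimme, 1 M) above the separated molecules at ωB97M-V/def2-TZVP//B3LYP-D3(BJ)/def2-SVP in the gas phase that comes to 29.0 kcal/mol.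

Then the level of theory, same geometries throughout: with the saddle point and the minima on both sides kept as optimised at B3LYP-D3(BJ)/def2-SVP, the barrier in electronic energy above the separated molecules in the gas phase comes to 11.7 kcal/mol at B3LYP-D3(BJ)/def2-SVP, 13.8 kcal/mol at M06-2X/6-31G(d), 14.7 kcal/mol at ωB97X-D/def2-SVP, 18.1 kcal/mol at ωB97X-D/def2-TZVP and 16.1 kcal/mol at ωB97M-V/def2-TZVP. Against the geometry's own level, in electronic energy in the gas phase, the change from B3LYP-D3(BJ)/def2-SVP to ωB97X-D/def2-TZVP//B3LYP-D3(BJ)/def2-SVP raises the barrier, counted from the separated molecules, by 6.5 kcal/mol.

Solvent models go at the end. For acetonitrile, going from the gas phase to the SMD (solvation model based on density) continuum model of acetonitrile at B3LYP-D3(BJ)/def2-SVP, in electronic energy, moves the barrier, counted from the separated molecules, by 0.3 kcal/mol, which counts as about the same. For toluene, going from the gas phase to the SMD (solvation model based on density) continuum model of toluene at B3LYP-D3(BJ)/def2-SVP, in electronic energy, moves the barrier, counted from the separated molecules, by 0.0 kcal/mol, which counts as about the same.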